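`[N-:3]=[N+:6]=[O:1].C[C:8]#[C:5]c1ccoc1`

A methyl group sits on C8 and a furan ring on C5 in the labelled step `[N-:3]=[N+:6]=[O:1].C[C:8]#[C:5]c1ccoc1>>C[c:8]1[n:3][n:6][o:1][c:5]1-c1ccoc1`. The step drawn here, read from left to right, is a 1,3-dipolar cycloaddition of nitrous oxide to an alkyne. Nitrous oxide is a chain of three atoms, N3, N6 and O1, drawn with two double bonds, a formal negative charge on the end atom N3 and a formal positive charge on the central atom N6; it bears no substituent. The alkyne has C5 and C8 joined by a triple bond, and neither of these carbons carries hydrogen. Its furan ring is attached to C5 through a ring carbon that has no bond to the ring oxygen. The product is a single molecule built on a five-membered ring of the atoms C5, C8, N3, N6 and O1. Two bonds are new on the product side: O1-C5 forms at the carbon bearing the furan ring, and N3-C8 forms at the carbon bearing the methyl group. No bond breaks as drawn. C5-C8, the triple bond of the alkyne, and O1-N6 and N6-N3, the double bonds of nitrous oxide, are ring bonds in the product, which has no formal charges. There, O1 and N3 each have two ring neighbours and no substituent. Electronic energies in the gas phase are used throughout; a reaction energy is the difference between the separate, relaxed molecules of the two sides; one set of geometries, optimised at B3LYP-D3(BJ)/def2-SVP, serves both levels. This step's reaction energy reads -39.0 kcal/mol at B3LYP/def2-SVP and -44.2 kcal/mol at B3LYP-D3(BJ)/def2-SVP: the reaction energy shifts by -5.2 kcal/mol. Within the class, over 119 counted steps, the median shift is -4.3 kcal/mol, with eight of ten between -6.0 kcal/mol and -3.9 kcal/mol; this step is among those counted and lies inside that span. As to a further step of the class, its reaction energy at B3LYP/def2-SVP less 4.3 kcal/mol stands for the one at B3LYP-D3(BJ)/def2-SVP, usually to within 1.7 kcal/mol, as far as that span reaches from the median; the margin is on the shift between the two levels alone, not on how accurate either level is. For this step the rule yields -39.0 kcal/mol less 4.3 kcal/mol, that is -43.3 kcal/mol, where B3LYP-D3(BJ)/def2-SVP gives -44.2 kcal/mol, 0.9 kcal/mol away, inside the margin; if the 4.3 kcal/mol is left out, the gap comes to 5.2 kcal/mol.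

How often such an estimate holds was counted on some computed cases of the class; for further cases it may hold less often.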